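`C/[N+:7]([O-:1])=[CH:9]/c1ccccc1F.[CH:8]#[CH:5]>>C[N:7]1[O:1][CH:5]=[CH:8][C@@H:9]1c1ccccc1F`

`C/[CH:9]=[N+:7](/C)[O-:1].[CH:8]#[CH:5]>>C[C@@H:9]1[N:7](C)[O:1][CH:5]=[CH:8]1`

Taken from left to right as drawn, each of the two reactions is a 1,3-dipolar cycloaddition of a nitrone to an alkyne.

The single change between the two reactions is the group on C9: the 2-fluorophenyl member carries a 2-fluorophenyl ring there, the methyl member a methyl group. On the left-hand side of each reaction stand two molecules, a nitrone and acetylene. In the nitrone, C9 is double-bonded to N7, N7 carries a methyl group and a positive charge, and O1, bound to N7, carries the negative charge. Acetylene is the triple bond C8-C5 with one hydrogen on each carbon. On the right-hand side stands one molecule, a five-membered ring of N7, O1, C5, C8 and C9 with no formal charges. The right-hand side has two bonds that the left-hand side lacks: C9-C8 and O1-C5. C9-N7 drops to a single bond. C8-C5, triple on the left, is a double bond on the right. No bond is gone outright. The changed group is attached directly to C9, one of the atoms whose bonds change, on both sides: on the left C9 holds it beside the double bond to N7, and on the right C9 is a ring carbon with the group, one hydrogen, N7 and C8 as its four neighbours.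

A difference of 1.0 kcal/mol or less is too close to call; above that, the lower reaction energy is the more negative or less positive one; reactants and products keep the structures optimised at B3LYP-D3(BJ)/def2-SVP, at whichever level their energy is computed; what is compared throughout is the electronic reaction energy in the gas phase; for both members the reaction energy is taken between the separate, relaxed molecules of the two sides, right-hand side less left-hand side.

The 2-fluorophenyl member has a reaction energy of -44.9 kcal/mol at B3LYP-D3(BJ)/def2-SVP, the methyl member one of -49.4 kcal/mol; the methyl member's reaction energy is the lower of the two, by 4.5 kcal/mol.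

At ωB97M-V/def2-TZVP the 2-fluorophenyl member shows a reaction energy of -47.6 kcal/mol, the methyl member one of -49.1 kcal/mol; the two differ by 1.5 kcal/mol, with the methyl member the lower.

Run the methyl member's reaction forwards and the 2-fluorophenyl member's backwards, on paper: the energy of that exchange is the methyl member's reaction energy less the 2-fluorophenyl member's.

Putting ωB97M-V/def2-TZVP in place of B3LYP-D3(BJ)/def2-SVP shifts the 2-fluorophenyl member's reaction energy by -2.7 kcal/mol and the methyl member's by +0.3 kcal/mol; the difference between the two changes by 3.0 kcal/mol, from -4.5 kcal/mol to -1.5 kcal/mol.

The count for this class covers 474 pairs built from 451 reactions: a reaction energy shifts by 1.0 kcal/mol in the median, a difference by 0.7 kcal/mol (sizes only); eight in ten differences change by 1.9 kcal/mol at most; for the 310 pairs that can be ranked at B3LYP-D3(BJ)/def2-SVP, the ranking at ωB97M-V/def2-TZVP is the same in 280, reversed in 1 and too close to call in 29; this pair is one of the pairs counted for the class.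

On a further pair from this class, take the difference at ωB97M-V/def2-TZVP to be its value at B3LYP-D3(BJ)/def2-SVP: within 1.9 kcal/mol of that value eight times out of ten; the lower member stays the lower in 280 of 310 pairs that can be ranked; a difference changes by 0.7 kcal/mol in the median, a reaction energy on its own shifts by 1.0 kcal/mol: more, though not twice as much; the 1.9 kcal/mol reflects how the differences scatter, not how accurate either level is.

Held against that rule, this pair's difference changes by 3.0 kcal/mol, outside the rule's 1.9 kcal/mol; the methyl member stays the lower member, at B3LYP-D3(BJ)/def2-SVP and at ωB97M-V/def2-TZVP.

How often such an estimate holds was counted on some computed cases of the class; for further cases it may hold less often.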